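What sits on and next to the reacting atoms can be read straight from the reaction as drawn, `CC(C)(C)OC[CH:4]=[O+:5][BH-:8](C)C>>CC(C)(C)OC[CH2:4][O:5][B:8](C)C`. In the reactant, `C[BH-:8](C)[O+:5]=[CH:4]COC(C)(C)C`, B8 carries two methyl groups and the hydrogen H8, and its fourth bond goes to O5. O5 is bonded to B8 and, by a double bond, to C4. C4 carries one hydrogen of its own and a methylene group, and that methylene carbon is bonded to an ether oxygen whose other substituent is a tert-butyl group. The step drawn here, read from left to right, is a hydride shift from boron to carbon in the Lewis adduct of a borane and a carbonyl compound.

The formal charges as drawn are minus on B8 and plus on O5, and the molecule as a whole is neutral. The ether oxygen lies two bonds from C4, joined to it through the methylene group. No bond of that oxygen or of the tert-butyl group changes in this step, and the two methyl groups stay on B8. H8 is the atom that changes partner: H8-C4 forms and B8-H8 breaks in the same step. C4-O5 drops to a single bond. B8-O5 is drawn as a single bond on both sides of the arrow. What is new in the product, `C[B:8](C)[O:5][CH2:4]COC(C)(C)C`, is the H8-C4 bond: C4 is now a methylene carbon bearing two hydrogens, O5 is neutral and links C4 to B8, and B8 is neutral with three neighbours, the two methyl groups and O5.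

Both barriers are electronic energies in the gas phase, counted from the reactant at its lowest located minimum, on geometries from B3LYP-D3(BJ)/def2-SVP. This step's barrier reads 11.4 kcal/mol at M06-2X/def2-TZVP and 11.2 kcal/mol at ωB97M-V/def2-TZVP, a move by -0.2 kcal/mol. Eight of ten of the 151 steps of its class computed alike show a move between -0.3 kcal/mol and +0.3 kcal/mol, with a median of 0.0 kcal/mol: this step lies inside that span. A small median move, 0.0 kcal/mol: what counts on a next step of this class computed alike is the allowance, 0.3 kcal/mol around the barrier at M06-2X/def2-TZVP with the median added: it held in eight of ten or more of these steps. For this step too the sum came within the allowance: 11.4 kcal/mol, 0.2 kcal/mol from its barrier at ωB97M-V/def2-TZVP; with nothing added the two barriers lie 0.2 kcal/mol apart; this step is one of the 151 steps counted.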